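`CC(C)[C:1](=[O:6])[N:4](C)[SiH:9](C)C`

Si9-O6 has to form and Si9-N4 has to break in the reaction `CC(C)[C:1](=[O:6])[N:4](C)[SiH:9](C)C>>CC(C)/[C:1]([O:6][SiH:9](C)C)=[N:4]\C`. Those two bonds are the ones that change at silicon: Si9 keeps its two methyl groups and its hydrogen on both sides of the arrow, and what differs is the atom that ties it to the rest of the molecule.

What happens between N4 and O6? C1 is bonded to both of them on each side, and it carries the isopropyl group throughout. In the reactant C1 and O6 share a double bond and N4 and C1 share a single bond; in the product the drawing has them the other way round. So C1-O6 drops to a single bond and N4-C1 rises to a double bond.

What does each of the two end atoms hold? N4 begins with three neighbours, C1, its methyl group and Si9, and ends with two, C1 and the methyl group. O6 begins with one neighbour, C1, and ends with two, C1 and Si9. Neither structure bears a formal charge.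

What kind of step is this? One molecule goes in and one comes out, with the same atoms on both sides. The reactant is an amide whose nitrogen carries the dimethylsilyl group, and the product is a silyl imidate whose oxygen carries it. The methyl group stays on N4 and the isopropyl group stays on C1.

How high is the saddle point between these two ends of the path? No structure was relaxed in a solvent: each number there rests on single points at the gas-phase geometries and is set against the gas phase; energies are electronic, at B3LYP-D3(BJ)/def2-SVP, the barrier counted from the minimum at the reactant end of the path; 0.5 kcal/mol or less counts as about the same. For the passage of Si9 from N4 to O6 the calculation finds a barrier of 14.8 kcal/mol in the gas phase.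

Acetonitrile raises the barrier by 0.5 kcal/mol in the conductor-like model and raises it by 0.1 kcal/mol in SMD: both count as about the same as in the gas phase. Toluene raises the barrier by 0.3 kcal/mol in the conductor-like model and raises it by 0.1 kcal/mol in SMD: both count as about the same as in the gas phase. Acetonitrile and toluene leave the barrier about where the other does, 0.2 kcal/mol apart, both in the conductor-like model.

By charge is meant the IAO charge. The labelled atoms are C1, the carbon bearing the isopropyl group, N4, the nitrogen bearing the methyl group, O6, the oxygen on C1, and Si9, the silicon bearing two methyl groups and a hydrogen; at them Si9-O6 forms, Si9-N4 breaks, N4-C1 rises to a double bond and C1-O6 drops to a single bond. Signs aside, the labelled atoms bear about as much charge at the transition state as at the reactant end of the path. Of every 100 steps computed alike whose labelled atoms bear about as much charge, signs aside, at the transition state, acetonitrile in the conductor-like model lowers the barrier in 48, leaves it about the same in 35 and raises it in 17: this step is one of the 35 with about the same barrier; in SMD acetonitrile leaves this step's barrier about the same.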